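`C[CH2:2][C:3](O)(O)[CH:9]=O`

C9-H2, C2-H2, C3-C9 and C3-C2 are the bonds to track in `C[CH2:2][C:3](O)(O)[CH:9]=O>>C[CH:2]=[C:3](O)O.O=[CH2:9]`. The steps of one class all share one pattern of changing bonds between the same elements; in this step a carbon-hydrogen bond forms, a carbon-carbon bond breaks, a carbon-hydrogen bond breaks and a carbon-carbon single bond becomes a double bond; the members are steps that start from one molecule, taken from two public data sets and computed anew. The class takes in which changing bonds share an atom and leaves out all else in a structure; in size the members go up to 10 non-hydrogen atoms.

Start with the reactant, `C[CH2:2][C:3](O)(O)[CH:9]=O`: a four-carbon aldehyde with two hydroxyl groups on one carbon of its chain. That carbon is C3, and it stands between C2 and C9. C2 is a methylene carbon: it bears the methyl group, H2 and one further hydrogen. C9 is the aldehyde carbon, with its own hydrogen and a double bond to oxygen. H2 moves from C2 to C9: C2-H2 breaks and C9-H2 forms. C3-C9 breaks in the same step, which parts the aldehyde carbon from C3, and C3-C2 rises to a double bond. At the saddle point, C2, C3, C9 and H2 make up a ring of four atoms. What is new in `C[CH:2]=[C:3](O)O` is the double bond between C2 and C3: this is an enediol, with both hydroxyl groups on C3 and the methyl group and one hydrogen on C2. What is new in `[CH2:9]=O`, formaldehyde, is C9-H2: C9 now bears two hydrogens beside its carbonyl oxygen.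

Both barriers are electronic energies in the gas phase, counted from the minimum at the reactant end of the path, on geometries from B3LYP-D3(BJ)/def2-SVP. 66.7 kcal/mol at B3LYP/def2-SVP, 66.4 kcal/mol at B3LYP-D3(BJ)/def2-SVP: this step's barrier moves by -0.3 kcal/mol between the two. For that change the class's median is -0.2 kcal/mol over 309 steps computed alike; eight of ten lie between -0.6 kcal/mol and +0.3 kcal/mol; this step lies inside that span. A small median move, -0.2 kcal/mol: the allowance is what to mind; the barrier at B3LYP-D3(BJ)/def2-SVP of a next step computed alike is estimated by its barrier at B3LYP/def2-SVP with the class's median added, give or take 0.5 kcal/mol: the sum lay that near in eight of ten or more of the steps counted. Taken as it is, this step's barrier at B3LYP/def2-SVP misses the one at B3LYP-D3(BJ)/def2-SVP by 0.3 kcal/mol; with the median added it reads 66.5 kcal/mol and misses by 0.1 kcal/mol: within the allowance. This step is one of the 309 steps counted.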